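`COC[N:8]=[N+:9]=[N-:6].COC(=O)OC[C:5]#[CH:2]>>COC[n:8]1[n:9][n:6][cH:2][c:5]1COC(=O)OC`

`C[N:8]=[N+:9]=[N-:6].COC(=O)OC[C:5]#[CH:2]>>COC(=O)OC[c:5]1[n:8](C)[n:9][n:6][cH:2]1`

The two reactions drawn here belong to one class: read from left to right, each is a 1,3-dipolar cycloaddition of an azide to an alkyne.

The single change between the two sits on N8 of the azide: the methoxymethyl member has a methylene there that carries a methoxy group, and the methyl member has a methyl group. Each azide is a chain of three nitrogens, N8, N9 and N6 in a row, with the formal plus charge on the central N9 and the formal minus charge on the terminal N6. The partner in both reactions is methyl propargyl carbonate, a terminal alkyne: C2 is the end carbon and holds the hydrogen, and C5 is the inner carbon and holds a methylene linked through oxygen to the carbonate group. Two bonds form in both reactions: N8-C5 and N6-C2. No bond breaks as drawn; the C5-C2 triple bond of the alkyne and the N9-N6 bond of the azide end up as bonds of the ring. N8 takes on one of the new bonds, so the changed group stands directly on a reacting atom. Each product is a triazole, a ring of five atoms, three nitrogens and two carbons. In it the group on N8 stands next to the carbonate-bearing methylene on C5, and C2 keeps its hydrogen.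

The two barriers have the same kind of zero: the separated molecules; no structure is optimised anew for the other kind of energy: geometries and harmonic frequencies are those of B3LYP-D3(BJ)/def2-SVP; a gap is called only where it is larger than 1.0 kcal/mol; the barriers are given at B3LYP-D3(BJ)/def2-SVP, in the gas phase, all of them; the free energies are for 298.15 K, each molecule taken as an ideal gas at 1 atm; the free energy, unlike the electronic energy, counts that two separate molecules give up free motion to reach one saddle point.

The methoxymethyl member comes to a barrier of 10.5 kcal/mol in electronic energy, the methyl member to one of 12.5 kcal/mol: the two lie 2.0 kcal/mol apart, and the methoxymethyl member has the lower barrier.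

In free energy, the methoxymethyl member has a barrier of 24.4 kcal/mol and the methyl member one of 25.1 kcal/mol, a gap of 0.7 kcal/mol: too close to call.

Between electronic energy and free energy the two barriers move by +13.9 kcal/mol (the methoxymethyl member) and +12.6 kcal/mol (the methyl member): the gap (the methyl member's barrier less the methoxymethyl member's) goes from +2.0 kcal/mol to +0.7 kcal/mol and so moves by 1.3 kcal/mol.

Across 420 counted pairs of 327 reactions in this class, 12.5 kcal/mol is the median size of a barrier's move and 0.5 kcal/mol that of a gap's; eight of ten gaps move by 1.0 kcal/mol or less; where the gap is called in electronic energy, in 226 pairs, the order holds in free energy in 165, turns in 3 and is too close to call in 58; this pair is among those counted.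

With a further pair of the class in view, what the gap is in electronic energy serves as the estimate in free energy, and eight of ten stay within 1.0 kcal/mol of that; against a gap's 0.5 kcal/mol, a barrier's own median move is 12.5 kcal/mol: twice as much or more; these numbers leave aside how near the harmonic treatment comes to the truth.

The gap of this pair moves by 1.3 kcal/mol, which lies beyond the 1.0 kcal/mol that covers eight cases of ten; and the order that is called in electronic energy cannot be called in free energy.

How often such an estimate holds was counted on some computed cases of the class; for further cases it may hold less often.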